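`c1ccc([C@H:5]([F:6])[CH2:9][SiH3:1])nc1>>[F:6][SiH3:1].c1ccc([CH:5]=[CH2:9])nc1`

`Fc1c(F)c(F)c([C@@H:5]([F:6])[CH2:9][SiH3:1])c(F)c1F>>Fc1c(F)c(F)c([CH:5]=[CH2:9])c(F)c1F.[F:6][SiH3:1]`

The two reactions drawn here belong to one class: read from left to right, each is a four-centre beta-elimination of a 2-substituted ethylsilane.

Both the 2-pyridyl member and the pentafluorophenyl member share one reacting core: a two-carbon chain in which the methylene carbon C9 bears the silyl group through Si1, and C5 bears one hydrogen and the fluorine F6. In each reactant, Si1 carries three hydrogens in addition to C9, and C5 is a stereocentre, drawn with a defined configuration. In both reactions the Si1-F6 bond forms, while the Si1-C9 bond and the C5-F6 bond break. The C9-C5 bond rises to a double bond.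

The one group that is changed is the substituent on C5, and it therefore stands directly on a reacting atom: C5 is an end of the breaking C5-F6 bond and of the C9-C5 bond. In the 2-pyridyl member this group is a pyridine ring, joined to C5 through the ring carbon next to the ring nitrogen. In the pentafluorophenyl member it is a benzene ring joined to C5 through one ring carbon, with a fluorine on each of the other five. These five ring fluorines stay bound to the ring in the drawn product.

Each reaction gives fluorosilane, with F6 on Si1, and an alkene in which C5 is the vinyl carbon bearing the ring and C9 is the methylene end, in the 2-pyridyl member and in the pentafluorophenyl member alike.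

The numbers compared are electronic energies in the gas phase; the energies at both levels rest on the geometries optimised at B3LYP-D3(BJ)/def2-SVP; the two barriers have the same kind of zero: the reactant at its lowest located minimum; gaps of 1.0 kcal/mol or less are left uncalled.

The 2-pyridyl member comes to a barrier of 34.8 kcal/mol at B3LYP-D3(BJ)/def2-SVP, the pentafluorophenyl member to one of 32.8 kcal/mol: the pentafluorophenyl member has the lower barrier, by 2.0 kcal/mol.

The barriers at B3LYP-D3(BJ)/def2-TZVP are 30.0 kcal/mol for the 2-pyridyl member and 29.5 kcal/mol for the pentafluorophenyl member; at 0.5 kcal/mol apart the two are too close to call.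

The barriers move by -4.8 kcal/mol for the 2-pyridyl member and by -3.3 kcal/mol for the pentafluorophenyl member between B3LYP-D3(BJ)/def2-SVP and B3LYP-D3(BJ)/def2-TZVP; the gap between the two, counted as the pentafluorophenyl member's barrier less the 2-pyridyl member's, changes from -2.0 kcal/mol to -0.5 kcal/mol, by 1.5 kcal/mol.

Over 188 counted pairs, made of 147 reactions of this class, barriers move by 3.0 kcal/mol in the median, gaps by 0.5 kcal/mol, each taken without its sign; in eight of ten pairs the gap moves by 1.0 kcal/mol at most; taken over the 155 pairs whose gap is called at B3LYP-D3(BJ)/def2-SVP: the same order at B3LYP-D3(BJ)/def2-TZVP in 136, the other order in none, too close to call in 19; this pair is one of those counted.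

Where a further pair of the class comes in, the gap at B3LYP-D3(BJ)/def2-SVP carries over to B3LYP-D3(BJ)/def2-TZVP as it is, within 1.0 kcal/mol in eight cases of ten; the barriers themselves move at least twice as far: 3.0 kcal/mol in the median against 0.5 kcal/mol; these numbers leave aside how near either level comes to the truth.

This pair's own move of the gap, 1.5 kcal/mol, lies beyond the 1.0 kcal/mol that covers eight cases of ten; the pentafluorophenyl member has the lower barrier at B3LYP-D3(BJ)/def2-SVP; at B3LYP-D3(BJ)/def2-TZVP the two are too close to call.

How often such an estimate holds was counted on some computed cases of the class; for further cases it may hold less often.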